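On seeing `O=[C:6]1[CH:4]=[C:9](c2ccccc2)[C@H:2]1C(F)(F)F>>O=[C:6]=[CH:4]/[C:9](c1ccccc1)=[CH:2]/C(F)(F)F`, the forecaster thought of the substituent on C2, which would have to rotate inward or outward as the small ring opened in a conrotatory sense.

The step drawn here, read from left to right, is an electrocyclic ring opening of a cyclobutenone to a vinylketene.

The ring of the reactant is four-membered. Its atoms are C6, C4, C9 and C2. C6 carries the carbonyl oxygen, C9 the phenyl group and C2 the trifluoromethyl group. Going to the product, C6-C2 breaks, C6-C4 rises to a double bond, C9-C2 rises to a double bond, and C4-C9 drops to a single bond.

What would somebody with only these structures make of that? The forecaster reasoned that the trifluoromethyl group had rotated outward in the product. The forecaster judged this the preferred sense for that group, so this path should carry no extra penalty. The phenyl group on C9 should stay conjugated on both sides of the step, and it should lend the developing delocalised system some stabilisation at the transition state. That should bring the barrier somewhat below that of an unsubstituted cyclobutenone. The forecaster inferred a figure for the barrier from these points. The forecaster expected C6-C2 to be stretched well beyond a single bond at the transition state, yet short of separation. The forecaster pictured the ring still recognisably closed and the ketene only partly formed, so it expected a central transition state.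

Each of these claims needs a number behind it. Three things have to be known: how high the climb is, how long the breaking bond gets, and what the transition state looks like.

An energy needs its terms stated: barriers are counted from the reactant at its lowest located minimum; unless something else is named they are given in electronic energy, in the gas phase, at ωB97M-V/def2-TZVP//B3LYP-D3(BJ)/def2-SVP. How do the two ends of the step compare? The calculation reports a 4.4 kcal/mol reaction energy in electronic energy between the separate, relaxed molecules of the two sides at ωB97M-V/def2-TZVP//B3LYP-D3(BJ)/def2-SVP in the gas phase. What lies between those ends? The path has a single stage.

How much does the surrounding medium touch the climb? Going from the gas phase to the SMD (solvation model based on density) continuum model of acetonitrile at B3LYP-D3(BJ)/def2-SVP, in electronic energy, raises the barrier, counted from the reactant at its lowest located minimum, by 2.0 kcal/mol. Going from the gas phase to a conductor-like polarizable continuum model of toluene at B3LYP-D3(BJ)/def2-SVP, in electronic energy, moves the barrier, counted from the reactant at its lowest located minimum, by 0.9 kcal/mol, which counts as about the same.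

And what is the height itself, method by method? On the geometries optimised at B3LYP-D3(BJ)/def2-SVP, the saddle point's and those of the minima on both sides, the barrier in electronic energy above the reactant at its lowest located minimum in the gas phase comes to 23.8 kcal/mol at B3LYP-D3(BJ)/def2-SVP, 21.8 kcal/mol at B3LYP-D3(BJ)/def2-TZVP, 25.8 kcal/mol at M06-2X/def2-TZVP, 28.7 kcal/mol at ωB97X-D/def2-SVP and 26.1 kcal/mol at ωB97M-V/def2-TZVP. The blind forecast of 27.0 kcal/mol for the barrier in electronic energy above the reactant at its lowest located minimum at ωB97M-V/def2-TZVP//B3LYP-D3(BJ)/def2-SVP in the gas phase was 0.9 kcal/mol too high, which counts as a hit.

Now the breaking bond, the one number that can be checked directly against the drawing. The computed path opens with a C6-C2 distance of 1.58 Å at the reactant end of the path, and the saddle point has a C6-C2 distance of 2.14 Å at the transition state. The forecast of 2.12 Å for C6-C2 was 0.02 Å too short, which counts as a hit.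

A distance alone leaves open how much bonding remains there, and what the neighbouring atoms do. The charges are IAO charges and the bond orders are of Wiberg's kind, in the IAO basis, at B3LYP-D3(BJ)/def2-SVP. What charge do the two ends of the breaking bond carry? The calculation places 0.37 e on C6 at the reactant end of the path and 0.42 e on C6 at the transition state. Its partner has -0.22 e on C2 at the reactant end of the path and -0.32 e on C2 at the transition state.

And the bonds themselves at the saddle point? The optimised structure has a bond order of 0.38 for C6-C2. The three remaining bonds on the list show a bond order of 1.35 for C6-C4, a bond order of 1.27 for C9-C2 and a bond order of 1.36 for C4-C9. Measured along its own course, C6-C2 has covered 60% of the way to its product bond order. On the look of the transition state, the blind forecast that the transition state would be central does not hold: this is a late transition state.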